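The bonds to break in `FC(F)(F)C(F)(F)[C@@H]1C[C@@H:6]2[N:4]=[N:5][C@H:9]1[CH:7]=[N:2]2>>FC(F)(F)C(F)(F)[C@@H]1C[CH:6]=[N:2][CH:7]=[CH:9]1.[N:5]#[N:4]` are C9-N5 and N4-C6. As drawn, from left to right, this step is a retro-Diels-Alder loss of dinitrogen from the bicyclic adduct of an azine and an alkene. Note to self on the reactant: it is a bicycle with two bridgeheads, C6 and C9, each carrying one hydrogen, and three bridges of two atoms between them, any two of which make a six-membered ring. Bridge one is the azo unit: N4 sits on C6, N5 sits on C9, and N5-N4 is drawn double. Bridge two is the imine: C7, with its one hydrogen, sits on C9 and is double-bonded to N2, and N2 sits on C6. Bridge three is saturated carbon: a methylene on C6 and, on C9, an unlabelled ring carbon with one hydrogen and the pentafluoroethyl group. Nothing new joins atoms that were apart. N5-N4 ends as the triple bond of dinitrogen, which leaves with both nitrogens of the azo bridge. C9-C7 rises to a double bond, C6-N2 rises to a double bond, and N2-C7 drops to a single bond. The organic product is one six-membered ring with N2 as its one nitrogen. C6 now bears a hydrogen, the methylene and the double bond to N2; C9 bears a hydrogen, the substituted ring carbon and the double bond to C7, and the two new double bonds are joined through N2-C7. Electronic energies in the gas phase, barriers from the reactant at its lowest located minimum; both levels on geometries from B3LYP-D3(BJ)/def2-SVP. From B3LYP-D3(BJ)/def2-SVP to B3LYP-D3(BJ)/def2-TZVP this step's barrier goes from 7.9 kcal/mol to 6.7 kcal/mol: by -1.2 kcal/mol. Eight of ten of the 376 steps of its class computed alike show a move between -1.5 kcal/mol and -1.1 kcal/mol, with a median of -1.3 kcal/mol: this step lies inside that span. Take the barrier at B3LYP-D3(BJ)/def2-SVP of a next step computed alike and add the median of its class; the barrier at B3LYP-D3(BJ)/def2-TZVP should lie within 0.2 kcal/mol of that: it held in eight of ten or more of these steps. On this step itself the barrier at B3LYP-D3(BJ)/def2-SVP lies 1.2 kcal/mol from the one at B3LYP-D3(BJ)/def2-TZVP; the median added brings it to 6.6 kcal/mol, 0.1 kcal/mol away: within the allowance. This step is not among the 376 steps counted.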